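In `Br[c:8]1[cH:6][cH:9][cH:4]o1` a bromine atom sits on C8, one of the two ring carbons next to the oxygen; the other, C4, bears a hydrogen, as do C9 and C6. The partner `[CH2:2]=[CH2:7]` carries only hydrogens on C2 and C7. In the product `Br[C@:8]12[CH:6]=[CH:9][C@H:4]([CH2:7][CH2:2]1)O2` the bonds C8-C2 and C4-C7 are new bonds, C6-C9 rises to a double bond, C2-C7, C8-C6 and C4-C9 drop to single bonds, and the oxygen bridges C8 and C4. At the transition state the reacting atoms form a ring of six atoms.

The forecaster reasoned that the heterocycle must give up its cyclic delocalisation as C8 and C4 become tetrahedral, so that the climb should exceed that of an all-carbon cyclic diene. It reasoned that the unsubstituted alkene would offer no polar pairing to ease the approach. The effects of the bromine on C8 were expected roughly to cancel. For the reaction energy the forecaster thought that the gain from trading two pi bonds for two sigma bonds would be largely consumed by the lost delocalisation and by the cost of the bridged bicyclic skeleton.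

Throughout, energies are given in electronic energy at ωB97M-V/def2-TZVP//B3LYP-D3(BJ)/def2-SVP in the gas phase, unless something else is named, and a barrier is counted from the separated molecules. For this saddle point the calculation gives a barrier in electronic energy above the separated molecules at ωB97M-V/def2-TZVP//B3LYP-D3(BJ)/def2-SVP in the gas phase that comes to 21.8 kcal/mol. The blind forecast of 25.5 kcal/mol for the barrier in electronic energy above the separated molecules at ωB97M-V/def2-TZVP//B3LYP-D3(BJ)/def2-SVP in the gas phase was 3.7 kcal/mol too high. On the energy of the whole step, the blind forecast of -13.0 kcal/mol for the reaction energy in electronic energy between the separate, relaxed molecules of the two sides at ωB97M-V/def2-TZVP//B3LYP-D3(BJ)/def2-SVP in the gas phase was 6.3 kcal/mol too high.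

The kind of energy is varied next. With vibrations included, going from electronic energy to electronic energy with zero-point energy at B3LYP-D3(BJ)/def2-SVP in the gas phase raises the barrier, counted from the separated molecules, by 1.8 kcal/mol. Going from electronic energy to enthalpy at B3LYP-D3(BJ)/def2-SVP in the gas phase moves the barrier, counted from the separated molecules, by 0.7 kcal/mol, which counts as about the same. The free energy with treated low modes appears as a barrier in free energy (low modes after Grimme, 1 atm) above the separated molecules at ωB97M-V/def2-TZVP//B3LYP-D3(BJ)/def2-SVP in the gas phase that comes to 35.2 kcal/mol. The standard state of a free energy for dissolved species is a fixed concentration of one mole per litre in place of a fixed gas pressure. With that convention one finds a barrier in free energy (low modes after Grimme, 1 M) above the separated molecules at ωB97M-V/def2-TZVP//B3LYP-D3(BJ)/def2-SVP in the gas phase that comes to 33.3 kcal/mol.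

The level of theory remains: on the geometries optimised at B3LYP-D3(BJ)/def2-SVP, the saddle point's and those of the minima on both sides, the barrier in electronic energy above the separated molecules in the gas phase comes to 18.5 kcal/mol at B3LYP-D3(BJ)/def2-SVP, 21.6 kcal/mol at B3LYP-D3(BJ)/def2-TZVP, 17.3 kcal/mol at PBE0-D3(BJ)/def2-TZVP, 24.0 kcal/mol at ωB97X-D/def2-TZVP and 21.8 kcal/mol at ωB97M-V/def2-TZVP.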